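The bonds to be made and broken are named by the labels of `C[C:5](O)=[O:8].C[CH:7](C)[OH:9]>>C[C:5](O)([O:8][CH:7](C)C)[OH:9]`. Two carbon-oxygen bonds form, a carbon-oxygen bond breaks and a carbon-oxygen double bond becomes a single bond: this step and the other members of its class, steps that start from two molecules, taken from a public data set and computed anew, share this pattern of bonds. Of a structure only the changing bonds, and which of them have an atom in common, decide on membership; 10 non-hydrogen atoms is the largest member's size.

The two molecules are acetic acid, `C[C:5](=[O:8])O`, and isopropyl alcohol, `C[CH:7](C)[OH:9]`. O9-C5 forms between the oxygen of the alcohol and the carboxyl carbon of the acid. C7-O8 forms between the oxygen-bearing carbon of the alcohol and the carbonyl oxygen of the acid. C7-O9 breaks, and C5-O8 drops to a single bond. As drawn, C5 bears a methyl group, a hydroxyl group and the doubly bonded O8, and O8 has no other partner. C7 bears two methyl groups, a hydrogen and O9, and O9 carries one hydrogen. At the saddle point the reacting atoms C5, O8, C7 and O9 form a ring of four atoms. In the product C5 is a saturated carbon with its methyl group and three oxygens: the hydroxyl group of the acid, O9 as a new hydroxyl group, and O8, now a link to C7, which bears O8 in place of O9.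

Barriers from the separated molecules, in electronic energy, in the gas phase, on geometries optimised at B3LYP-D3(BJ)/def2-SVP. -3.4 kcal/mol: by so much this step's barrier moves from M06-2X/def2-TZVP, 72.9 kcal/mol, to ωB97M-V/def2-TZVP, 69.5 kcal/mol. For that change the class's median is -2.1 kcal/mol over 102 steps computed alike; eight of ten lie between -3.4 kcal/mol and -1.1 kcal/mol; this step lies at the lower edge of that span. What carries over to a next step computed alike is the barrier at M06-2X/def2-TZVP plus the class's median, with an allowance of 1.3 kcal/mol, as an estimate of the barrier at ωB97M-V/def2-TZVP: in the class itself that held for eight of ten or more of the steps. Left as it stands, this step's 72.9 kcal/mol at M06-2X/def2-TZVP lies 3.4 kcal/mol from its barrier at ωB97M-V/def2-TZVP; adding the median gives 70.8 kcal/mol and leaves 1.3 kcal/mol: within the allowance. This step belongs to the 102 steps counted.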